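`c1cc(ccc1N(C)C)[C:6](c1cc(nc(c1)SC)SC)=[CH2:1].C[C:2](C)C`

As drawn, the methylene carbon C1 carries two hydrogens and is double-bonded to C6, which bears a pyridine ring with two methylthio groups and a benzene ring with a dimethylamino group, while C2 of the tert-butyl radical carries three methyl groups: `c1cc(ccc1N(C)C)[C:6](c1cc(nc(c1)SC)SC)=[CH2:1].C[C:2](C)C>>CSc1nc(SC)cc([C:6]([CH2:1][C:2](C)(C)C)c2ccc(cc2)N(C)C)c1`. One bond forms, C1-C2, and C1-C6 drops to a single bond. In kind, the step is an addition of a carbon radical at the methylene carbon of a vinyl arene.

The forecaster reasoned that the step should be exothermic, with a sigma bond replacing a pi bond and a doubly benzylic radical left at C6. Such a step would have an early transition state and a long forming C1-C2 bond. The forecaster pictured the radical bound by dispersion to the large aromatic system in the reactant pair. Part of that binding should be lost at the transition state, where the radical would sit over the terminal carbon. The forecaster concluded that this loss would add to an otherwise low barrier.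

The optimised structures show a C1-C2 separation of 2.36 Å in the transition structure and a C1-C6 distance of 1.36 Å at the saddle point. Beside these stand a C1-C6 distance of 1.33 Å at the reactant end of the path and a C1-C6 distance of 1.50 Å at the path's product end, with C1-C2 measuring 1.55 Å at the path's end for the new bond. The blind forecast of 2.35 Å for C1-C2 at the saddle ended up 0.01 Å too short.

Now the energies: counting starts at the two partners' complex, in gas-phase electronic energy. OrbMol v2 (a neural network potential) yielded energies and coordinates. The addition of the tert-butyl radical to the substrate has a barrier that comes to 5.9 kcal/mol. On the height of the step, the blind forecast of 7.0 kcal/mol for the barrier lay 1.1 kcal/mol too high. Across the whole step the calculation yields a reaction energy of -28.3 kcal/mol between the minima at either end. The barrier counts from one arrangement and conformer of the partners, and a lower one is not ruled out. The potential was trained to match ωB97M-V with def2-TZVPD.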